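`CC(C)[C:5]1=[C:7](Cl)[C:8](=[O:10])[C:2](=[O:6])[O:1]1>>CC(C)[C:5]([C:7](Cl)=[C:8]=[O:10])=[O:1].[C-:2]#[O+:6]`

`N#Cc1cccc([C:5]2=[C:7](Cl)[C:8](=[O:10])[C:2](=[O:6])[O:1]2)c1>>N#Cc1cccc([C:5]([C:7](Cl)=[C:8]=[O:10])=[O:1])c1.[C-:2]#[O+:6]`

Read from left to right, both reactions drawn here are of one class: each is a loss of carbon monoxide from a furan-2,3-dione to an alpha-oxoketene.

One group is all that separates these two drawings, and it sits on C5: the isopropyl member has an isopropyl group there, and the 3-cyanophenyl member has a benzene ring with a cyano group meta to the point where the ring joins C5. Everything else is common to both members and can be told once. Each starting molecule is a five-membered ring holding one oxygen and four carbons. Walking round it from that oxygen gives O1, C2, C8, C7 and C5. C2 is a carbonyl carbon with O6 on it, C8 is likewise a carbonyl carbon with O10 on it, C7 carries the chlorine, and C5 is tied to C7 by the ring's double bond. Two bonds break: O1-C2 and C2-C8. That opens the ring and frees C2 with its oxygen O6. The remaining atoms share out their bonds anew along the chain O1, C5, C7, C8: O1-C5 rises to a double bond, C7-C5 drops to a single bond, and C8-C7 rises to a double bond; in the freed fragment, C2-O6 rises to a triple bond. The varied group has no bond change of its own. Its atom C5 is next to O1, the ring oxygen that loses C2, and is an end of two bonds that change order. The products are carbon monoxide, from C2 and O6, and an open-chain alpha-oxoketene: a ketone at C5, with O1 as its oxygen, joined to C7, which keeps its chlorine and is double-bonded to C8, with C8 double-bonded to O10.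

At 1.0 kcal/mol or less a gap counts as too close to call; the geometries come from B3LYP-D3(BJ)/def2-SVP for both levels; the two barriers have one kind of zero: the reactant at its lowest located minimum; all barriers here are electronic energies in the gas phase. The isopropyl member comes to a barrier of 30.7 kcal/mol at B3LYP-D3(BJ)/def2-SVP, the 3-cyanophenyl member to one of 34.1 kcal/mol: the isopropyl member has the lower one, by 3.4 kcal/mol. At B3LYP-D3(BJ)/def2-TZVP one finds a barrier of 28.2 kcal/mol for the isopropyl member and of 30.3 kcal/mol for the 3-cyanophenyl member; the gap is 2.1 kcal/mol, and the lower barrier is the isopropyl member's. Going from B3LYP-D3(BJ)/def2-SVP to B3LYP-D3(BJ)/def2-TZVP, the barrier of the isopropyl member moves by -2.5 kcal/mol, that of the 3-cyanophenyl member by -3.8 kcal/mol; taken as the 3-cyanophenyl member's barrier less the isopropyl member's, the gap is +3.4 kcal/mol at B3LYP-D3(BJ)/def2-SVP and +2.1 kcal/mol at B3LYP-D3(BJ)/def2-TZVP, a move of 1.3 kcal/mol. Among 345 counted pairs that 238 reactions of the class form, 3.4 kcal/mol is the median size of a barrier's move and 0.2 kcal/mol that of a gap's; eight of ten gaps move by 0.7 kcal/mol or less; counted over the 196 pairs whose gap is called at B3LYP-D3(BJ)/def2-SVP: the same order at B3LYP-D3(BJ)/def2-TZVP in 179, the other order in none, too close to call in 17; the count holds this pair too. If a further pair of this class is in question, what the gap is at B3LYP-D3(BJ)/def2-SVP serves as the estimate at B3LYP-D3(BJ)/def2-TZVP, and 0.7 kcal/mol is what eight of ten keep within; the barriers themselves move at least twice as far: 3.4 kcal/mol in the median against 0.2 kcal/mol; these numbers are on the change of level alone, not on how true either level is. With 1.3 kcal/mol, the move of this pair's gap lies beyond the 0.7 kcal/mol that eight of ten keep; and the order stands: the lower barrier is the isopropyl member's at B3LYP-D3(BJ)/def2-SVP and at B3LYP-D3(BJ)/def2-TZVP.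

How often such an estimate holds was counted on some computed cases of the class; for further cases it may hold less often.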